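The question is what the step `[CH:6]#[N+:5][CH2-:9].CCO[C:2]1=[CH:4]CCC1>>CCO[C@@:2]12CCC[C@@H:4]1[CH:6]=[N:5][CH2:9]2` costs and what its transition state looks like.

The forecaster could see the structures, the bonds that change, the level and the medium, and it could see no number of the calculation. The step drawn here, read from left to right, is a 1,3-dipolar cycloaddition of a nitrile ylide to an alkene. Partner A is `[CH:6]#[N+:5][CH2-:9]`, which bears N5, C6 and C9, and partner B is `CCO[C:2]1=[CH:4]CCC1`, which bears C2 and C4. Partner B is drawn as a five-membered ring with one double bond. That double bond joins C2 and C4, and C2 carries the ethoxy group. In partner A, N5 stands between C6 and C9. Two bonds form, C6-C4 and C9-C2, while C4-C2 drops to a single bond and N5-C6 drops from a triple to a double bond.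

The forecaster pictured a dipole with an anionic C9 and an electrophilic C6. It reasoned that the ethoxy group would push electron density toward C4. It reasoned that C2 would then be the carbon best suited to accept C9. The forecaster expected the filled orbital of the alkene at C4 to interact mainly with the empty orbital at C6. It expected C6-C4 to be well advanced at the transition state. It expected C9-C2 to lag behind that bond because the charge flow would make it form late. The forecaster reasoned that a small parent dipole with no stabilising substituents would be very reactive. It expected the electronic barrier to be modest. The forecaster expected the cost of bringing two molecules together to raise the free-energy barrier, and it expected a further increment from the mismatch of two electron-rich partners. The forecaster concluded that bonding would be only partly developed at the transition state, and it expected that transition state to lie early.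

For the calculation, here the level is ωB97X-D/def2-TZVP//B3LYP-D3(BJ)/def2-SVP in the gas phase, energies are told in free energy (harmonic, 1 M) and a barrier is measured from the separated molecules, save where something else is named. Among the frontier orbitals of the two partners, the gap from the HOMO of partner B to the LUMO of partner A at B3LYP-D3(BJ)/def2-SVP, 5.3 eV, is smaller than the gap from the HOMO of partner A to the LUMO of partner B at B3LYP-D3(BJ)/def2-SVP, 6.9 eV. The electronic climb to the saddle point divides into distortion and interaction: the 15.3 kcal/mol of electronic energy to distort partner A, the 7.3 kcal/mol of electronic energy to distort partner B and the electronic interaction energy of -12.1 kcal/mol between them add up to the barrier of 10.5 kcal/mol in electronic energy above the separated molecules at B3LYP-D3(BJ)/def2-SVP in the gas phase. The electronic distortion energy of partner B at B3LYP-D3(BJ)/def2-SVP in the gas phase, 7.3 kcal/mol, is smaller than that of partner A, 15.3 kcal/mol.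

Continuum media come next. At B3LYP-D3(BJ)/def2-SVP, in electronic energy, the SMD (solvation model based on density) continuum model of toluene in place of the gas phase raises the barrier, counted from the separated molecules, by 1.6 kcal/mol. At B3LYP-D3(BJ)/def2-SVP, in electronic energy, the SMD (solvation model based on density) continuum model of acetonitrile in place of the gas phase raises the barrier, counted from the separated molecules, by 2.5 kcal/mol.

Turning to free energy, with the saddle point and the minima on both sides kept as optimised at B3LYP-D3(BJ)/def2-SVP, the barrier in free energy (harmonic, 1 M) above the separated molecules in the gas phase comes to 21.9 kcal/mol at B3LYP-D3(BJ)/def2-SVP, 24.2 kcal/mol at B3LYP-D3(BJ)/def2-TZVP, 23.0 kcal/mol at PBE0-D3(BJ)/def2-TZVP, 25.2 kcal/mol at ωB97M-V/def2-TZVP and 26.8 kcal/mol at ωB97X-D/def2-TZVP. The blind forecast of 18.0 kcal/mol for the barrier in free energy (harmonic, 1 M) above the separated molecules at ωB97X-D/def2-TZVP//B3LYP-D3(BJ)/def2-SVP in the gas phase lies 8.8 kcal/mol under the calculated value. Across the whole step the calculation gives a reaction energy of -52.9 kcal/mol at ωB97X-D/def2-TZVP//B3LYP-D3(BJ)/def2-SVP in the gas phase, in free energy (harmonic, 1 M), between the separate, relaxed molecules of the two sides.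

The saddle point itself has a single imaginary frequency of 488i cm-1, and the path has a single stage. C6-C4 makes up 47% of the stretching of the two forming bonds in the imaginary mode, and C9-C2 makes up 53% of the stretching of the two forming bonds in the imaginary mode. The optimised structure has a C6-C4 distance of 2.39 Å at the transition state. The forecast of 2.20 Å for C6-C4 is 0.19 Å shorter than the calculated value. The other forming bond comes out with a C9-C2 distance of 2.40 Å. The forecast of 2.80 Å for C9-C2 is 0.40 Å longer than the calculated value. The path ends with a C6-C4 distance of 1.51 Å at the product end of the path and a C9-C2 distance of 1.56 Å.

For the bonding, by bond order is meant the Wiberg bond order in the IAO basis, by charge the IAO charge, at B3LYP-D3(BJ)/def2-SVP. The forming bonds appear with C6-C4 with a bond order of 0.27 at the transition state and C9-C2 with a bond order of 0.26. The saddle point also has C4-C2 with a bond order of 1.52 and N5-C9 with a bond order of 1.41. C6-C4 has made 26% of its change in bond order, and C9-C2 has made 27% of its change in bond order. On average the two forming bonds stand at 27% of their change in bond order. The blind forecast that the transition state would be early holds: the transition state is early.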